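The bonds to make and break carry atom labels, and those labels stand in the reaction as drawn: `C[CH:2]=[N+:8]=[N-:1].C/[N:5]=[CH:3]/CC(F)F>>C[C@@H:2]1[N:8]=[N:1][N:5](C)[C@@H:3]1CC(F)F`. The step drawn here, read from left to right, is a 1,3-dipolar cycloaddition of a diazo compound to an imine.

Two bonds form, C2-C3 and N1-N5. C2-N8 drops to a single bond, and C3-N5 drops to a single bond. The diazo partner is diazoethane: its carbon C2 carries one hydrogen and one methyl group and is joined to the central nitrogen N8, with N1 at the end of the chain. N8 carries the formal plus charge and N1 the formal minus charge. In the imine, the double bond joins C3 to N5. N5 carries a methyl group. C3 carries one hydrogen and a methylene group that leads on to a carbon bearing two fluorines. The product is a five-membered ring running C2, N8, N1, N5, C3, with a double bond between N8 and N1 and no formal charges. C2 and C3 are drawn as stereocentres, each holding one hydrogen.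

Every barrier here is an electronic energy at B3LYP-D3(BJ)/def2-SVP; the geometries are those optimised in the gas phase, and a solvent model enters by single-point energies on them; barriers are heights above the separated molecules. This step's barrier stands at 12.8 kcal/mol in a conductor-like polarizable continuum model of acetonitrile and at 12.3 kcal/mol in the SMD (solvation model based on density) continuum model of acetonitrile, a shift of -0.5 kcal/mol with the change of model. Among the steps counted for the class, 65 in all, the shift of the barrier has -0.9 kcal/mol as its median and -1.5 kcal/mol to -0.4 kcal/mol as the span of eight in ten; this step, itself counted, lies within that span. If a further step of this class is in question, to get the barrier in the SMD model of acetonitrile, take 0.9 kcal/mol off the one in the conductor-like model of acetonitrile; the margin on that is 0.6 kcal/mol, the span's greatest distance from the median; such a margin leaves each model's own error aside; more than half of the median shift is margin here (0.6 kcal/mol of 0.9 kcal/mol): the direction carries to a further step, the size much less so. This step's barrier by the rule is 12.8 kcal/mol less 0.9 kcal/mol, which is 11.9 kcal/mol, beside 12.3 kcal/mol computed in the SMD model of acetonitrile, and that leaves 0.4 kcal/mol, inside the margin; had nothing been taken off, 0.5 kcal/mol would lie between the two.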